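At the reactant end of the path every bond is still as drawn on the left of the reaction. One partner is `COCc1cccc[n:9]1`, a six-membered ring with one nitrogen and five carbons, and a methoxymethyl group on the ring carbon beside the nitrogen. The ring nitrogen is N9. The other partner is `C[CH:3](C)[Br:6]`, in which C3 bears two methyl groups, one hydrogen and Br6. The whole step, with its labels, is `COCc1cccc[n:9]1.C[CH:3](C)[Br:6]>>COCc1cccc[n+:9]1[CH:3](C)C.[Br-:6]`.

As drawn, from left to right, this step is a Menshutkin-type alkylation of an azine at nitrogen by an alkyl halide.

One bond forms, N9-C3, and one breaks, C3-Br6. On the right, N9 carries a positive formal charge and C3 with its two methyl groups is bonded to it. The hydrogen on C3 is there on both sides. Br6 stands alone on the right as an anion with a negative formal charge. The methoxymethyl group is the same on both sides, and the ring keeps its six atoms. Every other bond of the drawing is unchanged as well. What remains open is where on the path the transition state lies, how high it stands, and in what sequence the two bonds change.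

Energies are given in electronic energy at B3LYP-D3(BJ)/ma-def2-SVP (with p functions on hydrogen) in a conductor-like polarizable continuum model of acetonitrile, unless something else is named, and a barrier is counted from the complex of the two partners; the geometries were optimised in that medium too. Charges are IAO charges and bond orders are Wiberg bond orders in the IAO basis.

The atoms to watch are N9 and Br6, each seen from C3. 4% into the stretch of the path in which the bonds change, the electronic energy at B3LYP-D3(BJ)/ma-def2-SVP (with p functions on hydrogen) in a conductor-like polarizable continuum model of acetonitrile stands at 8.3 kcal/mol above the complex of the two partners; N9-C3 is 2.87 Å long (bond order 0.02), C3-Br6 is 2.20 Å long (0.80).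

Where on the path does the transition state lie? The transition state lies at 45% of the stretch of the path in which the bonds change. The two forming and breaking bonds have made 43% of their change in bond order at the transition state, on average: by that measure (under 40% early, over 60% late) it is central; where it lies on the way, in per cent of the stretch, is another measure.

How high is that point above the complex? The calculation finds a barrier of 17.7 kcal/mol in electronic energy above the complex of the two partners at B3LYP-D3(BJ)/ma-def2-SVP (with p functions on hydrogen) in a conductor-like polarizable continuum model of acetonitrile. A second energy calculation gives a barrier of 23.2 kcal/mol in electronic energy above the complex of the two partners at ωB97M-V/def2-TZVP//B3LYP-D3(BJ)/ma-def2-SVP (with p functions on hydrogen) in a conductor-like polarizable continuum model of acetonitrile.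

Do N9-C3 and C3-Br6 change together, or one after the other? Along the path C3-Br6 changes before N9-C3. For each bond on its own, C3-Br6 is half changed at 37% of the stretch of the path in which the bonds change, while N9-C3 is half changed at 65% of that stretch.

And at the transition state, which of the two has come further? C3-Br6 is further along than N9-C3 at the transition state.

Now the same two bonds, N9-C3 and C3-Br6, once more. 50% into the stretch of the path in which the bonds change, the electronic energy at B3LYP-D3(BJ)/ma-def2-SVP (with p functions on hydrogen) in a conductor-like polarizable continuum model of acetonitrile stands at 17.5 kcal/mol above the complex of the two partners; N9-C3 is 2.35 Å long (bond order 0.26), C3-Br6 is 2.74 Å long (0.29).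

The point at 50% of that stretch is not the path's end: its energy stands 36.4 kcal/mol above the minimum at the product end of the path. The step has a reaction energy in electronic energy between the minima at the two ends of the path at B3LYP-D3(BJ)/ma-def2-SVP (with p functions on hydrogen) in a conductor-like polarizable continuum model of acetonitrile that comes to -18.9 kcal/mol.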